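The forecaster in this case had the structures, the bonds that change, the level and the medium in front of it. It had no length, bond order or energy from the calculation. The step as drawn runs `CC(=O)O[C@@H]1C[C@@H:8]2[CH:1]=[CH:3][C@H:5]1[N:4]=[N:2]2>>CC(=O)O[C@@H]1C[CH:8]=[CH:1][CH:3]=[CH:5]1.[N:2]#[N:4]`. As drawn, from left to right, this step is a retro-Diels-Alder loss of dinitrogen from the bridged adduct of an azine and an alkene or allene. The reactant is a bicycle built on a six-membered carbon ring. A bridge of two nitrogens joined by a double bond spans C8 and C5, and the ester group stands on the ring carbon bonded to C5. Read from the drawing, C8-N2 and N4-C5 break, and the two nitrogens leave as dinitrogen. In the ring, C8-C1 and C5-C3 rise to double bonds, while C3-C1 drops to a single bond, which leaves a conjugated diene that still carries the ester group.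

From these structures one would expect a strongly energy-releasing step, since the nitrogen pair would become a triple-bonded diatomic and the ring would gain a conjugated diene. The forecaster reasoned that such a step should reach its transition state early. It expected a length for C8-N2 and a length for N4-C5 that would suit such an early position. The forecaster reasoned that the leaving nitrogen unit stood close to its final form, so the barrier should be eased by that closeness.

The geometry comes first, beginning with one of the two breaking bonds. The computed path begins with C8-N2 at 1.53 Å at the reactant end of the path and passes through C8-N2 at 1.81 Å at the transition state. The forecast of 2.12 Å for C8-N2 turned out 0.31 Å too long. The remaining breaking bond appears as N4-C5 at 1.52 Å at the reactant end of the path and then as N4-C5 at 1.82 Å at the transition state. The forecast of 2.18 Å for N4-C5 turned out 0.36 Å too long. Set side by side, C8-N2 at the transition state, 1.81 Å, and N4-C5, 1.82 Å, are about the same.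

Lengths alone leave open how much of each bond survives, and a second measure helps there. For what follows, by bond order is meant the Wiberg bond order in the IAO basis, by charge the IAO charge, at B3LYP-D3(BJ)/def2-SVP. The transition state carries a C8-N2 bond order of 0.60 at the transition state and an N4-C5 bond order of 0.60. Within the carbon ring, the same structure has a C8-C1 bond order of 1.24, a C5-C3 bond order of 1.24 and a C3-C1 bond order of 1.60. Between the two nitrogens it has an N2-N4 bond order of 2.32. Atom by atom, the calculation assigns C8 with a charge of -0.05 e at the reactant end of the path and C8 with a charge of -0.07 e at the transition state. For the nitrogen bonded to that carbon, the corresponding entries are N2 with a charge of -0.10 e at the reactant end of the path and N2 with a charge of -0.07 e at the transition state.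

How the bonds move along the path is the next question. The path runs in one stage, and along the path C8-N2 and N4-C5 change together. In terms of progress, the two breaking bonds have made 35% of their change in bond order on average at the transition state, with a synchronicity of 1.00 at the transition state. The blind forecast that the transition state would be early holds: the transition state is early.

The energies of the step remain to be told. Here the level is ωB97M-V/def2-TZVP//B3LYP-D3(BJ)/def2-SVP in the gas phase, energies are told in enthalpy and a barrier is measured from the minimum at the reactant end of the path, save where something else is named. Across the whole step the calculation gives a reaction energy that comes to -41.6 kcal/mol between the minima at the two ends of the path, in enthalpy at ωB97M-V/def2-TZVP//B3LYP-D3(BJ)/def2-SVP in the gas phase. The climb comes out as a barrier of 7.8 kcal/mol above the minimum at the reactant end of the path, in enthalpy at ωB97M-V/def2-TZVP//B3LYP-D3(BJ)/def2-SVP in the gas phase. The blind forecast of 22.0 kcal/mol for the barrier in enthalpy above the minimum at the reactant end of the path at ωB97M-V/def2-TZVP//B3LYP-D3(BJ)/def2-SVP in the gas phase turned out 14.2 kcal/mol too high.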